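`C=N[CH:7]1[O:4][CH:9](C)[O:6]1`

I start with the ring in which the bonds change: C7, O4, C9 and O6. In `C=N[CH:7]1[O:4][CH:9](C)[O:6]1` these four atoms are joined in a cycle, each carbon bonded to both oxygens. C7 also carries the nitrogen of the imine group. C9 also carries a methyl group.

Now the products. They are `C=N[CH:7]=[O:6]` and `C[CH:9]=[O:4]`. C7 keeps O6. C9 keeps O4. So the cycle is cut across. C7-O4 breaks. C9-O6 breaks. C7-O6 rises to a double bond. C9-O4 rises to a double bond. One molecule becomes two carbonyl compounds. I commit to that reading of the step.

At the saddle point the reacting atoms form a ring of four atoms. That saddle point and the minima on both sides of it were optimised at B3LYP-D3(BJ)/def2-SVP. Every other level is a single point on those structures.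

What do I want to know? How high is the barrier? How much does the number move when I change the level? Which way does it move?

I need a convention before I touch an energy. I fix it now: unless something else is named, an energy here is an electronic energy at B3LYP-D3(BJ)/def2-SVP in the gas phase, and a barrier is counted from the minimum at the reactant end of the path.

Shifts come before absolute values. I take the neighbouring level to begin with. On this comparison, set against B3LYP-D3(BJ)/def2-SVP, B3LYP/def2-SVP//B3LYP-D3(BJ)/def2-SVP moves the barrier, counted from the minimum at the reactant end of the path, by 0.1 kcal/mol, which counts as about the same, both in electronic energy in the gas phase. Next level. Here, set against B3LYP-D3(BJ)/def2-SVP, M06-2X/def2-TZVP//B3LYP-D3(BJ)/def2-SVP raises the barrier, counted from the minimum at the reactant end of the path, by 4.6 kcal/mol, both in electronic energy in the gas phase.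

Now the barriers themselves, in the same order. At the geometry's own level the calculation finds a 29.8 kcal/mol barrier in electronic energy above the minimum at the reactant end of the path at B3LYP-D3(BJ)/def2-SVP in the gas phase. The neighbouring level comes out with a 29.7 kcal/mol barrier in electronic energy above the minimum at the reactant end of the path at B3LYP/def2-SVP//B3LYP-D3(BJ)/def2-SVP in the gas phase. The remaining single point yields a 34.4 kcal/mol barrier in electronic energy above the minimum at the reactant end of the path at M06-2X/def2-TZVP//B3LYP-D3(BJ)/def2-SVP in the gas phase.

What about the energy of the whole step? I go through the levels again. For the geometry's own level I note a reaction energy of -11.7 kcal/mol in electronic energy between the minima at the two ends of the path at B3LYP-D3(BJ)/def2-SVP in the gas phase. Then comes a reaction energy of -12.1 kcal/mol in electronic energy between the minima at the two ends of the path at B3LYP/def2-SVP//B3LYP-D3(BJ)/def2-SVP in the gas phase. I close with a reaction energy of -4.2 kcal/mol in electronic energy between the minima at the two ends of the path at M06-2X/def2-TZVP//B3LYP-D3(BJ)/def2-SVP in the gas phase.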